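Three bonds are at stake in `C[N:1](C)/[C:3](O)=[C:7](/N)[C:5]#N`. N1-C5 forms, while C7-C5 breaks and N1-C3 breaks. In the reactant the dimethylamino nitrogen N1 is bonded to C3, which also bears the hydroxy group, and the cyano carbon C5 is bonded to C7, which also bears the amino group. C3 and C7 are joined by the double bond.

What comes out of this exchange? The cyano group passes from C7 to N1, and the molecule falls into two parts: `C[N:1](C)[C:5]#N`, in which N1 holds C5, and `N[C:7]#[C:3]O`, in which C3-C7 is drawn as a triple bond between the hydroxy-bearing and the amino-bearing carbon.

Which atoms have to meet at the saddle point? N1, C3, C7 and C5 are the reacting atoms, and at the transition state they form a ring of four atoms.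

On what footing do the energies stand? The saddle point and the minima on both sides of it were optimised once, and for them the level is B3LYP-D3(BJ)/def2-SVP in the gas phase and the energies are given in electronic energy, unless something else is named; a barrier is counted from the minimum at the reactant end of the path. Every other level named below is a single point on those structures.

How high is the barrier, and how does the number differ from one level to another? The shifts come before the barriers themselves.

What does leaving out the dispersion term do, basis set unchanged? Here, set against B3LYP-D3(BJ)/def2-SVP, B3LYP/def2-SVP//B3LYP-D3(BJ)/def2-SVP moves the barrier, counted from the minimum at the reactant end of the path, by 0.0 kcal/mol, which counts as about the same, both in electronic energy in the gas phase.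

What does the next level do to the number? In the calculation, set against B3LYP-D3(BJ)/def2-SVP, M06-2X/def2-TZVP//B3LYP-D3(BJ)/def2-SVP raises the barrier, counted from the minimum at the reactant end of the path, by 10.7 kcal/mol, both in electronic energy in the gas phase.

And the remaining level? For this saddle point, set against B3LYP-D3(BJ)/def2-SVP, ωB97M-V/def2-TZVP//B3LYP-D3(BJ)/def2-SVP raises the barrier, counted from the minimum at the reactant end of the path, by 7.4 kcal/mol, both in electronic energy in the gas phase.

Now the barriers themselves, in the same order of levels: keeping the structures of the saddle point and of the minima on both sides as B3LYP-D3(BJ)/def2-SVP gave them, the barrier in electronic energy above the minimum at the reactant end of the path in the gas phase is 86.5 kcal/mol at B3LYP-D3(BJ)/def2-SVP, 86.5 kcal/mol at B3LYP/def2-SVP, 97.3 kcal/mol at M06-2X/def2-TZVP and 93.9 kcal/mol at ωB97M-V/def2-TZVP.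

What does the fragmentation cost between the two end minima? At the level of the geometries the calculation finds a 50.7 kcal/mol reaction energy in electronic energy between the minima at the two ends of the path at B3LYP-D3(BJ)/def2-SVP in the gas phase. The single point that leaves the dispersion term aside yields a 49.0 kcal/mol reaction energy in electronic energy between the minima at the two ends of the path at B3LYP/def2-SVP//B3LYP-D3(BJ)/def2-SVP in the gas phase. Next stands a 48.9 kcal/mol reaction energy in electronic energy between the minima at the two ends of the path at M06-2X/def2-TZVP//B3LYP-D3(BJ)/def2-SVP in the gas phase. The list closes with a 51.4 kcal/mol reaction energy in electronic energy between the minima at the two ends of the path at ωB97M-V/def2-TZVP//B3LYP-D3(BJ)/def2-SVP in the gas phase.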